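Which number is the barrier of this step, when one saddle point can be quoted in so many ways?

Start with the drawing: `CC(C)/[C:2](C)=[S+:9]/[O-:8].COC(=O)[CH:3]=[CH2:6]>>COC(=O)[C@H:3]1[C@@:2](C)(C(C)C)[S:9][O:8][CH2:6]1`. C2 carries a methyl group, an isopropyl group and a double bond to S9. S9 bears a formal plus charge, and O8, bonded to it, bears a formal minus charge. On the other partner, C3 carries the ester group and C6 is a methylene end. As drawn, from left to right, this step is a 1,3-dipolar cycloaddition of a sulfine (a thiocarbonyl oxide) to an alkene. Two new bonds form, C2-C3 and O8-C6, while C2-S9 and C3-C6 each drop to a single bond. The product is a ring of five atoms: C2, C3, C6, O8 and S9.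

Before any calculation, the structures invite an estimate. The forecaster judged the dipole weak and the alkene moderately activated. It expected a further penalty from the quaternary centre forming at C2. The forecaster reasoned that a weak carbon-sulfur pi bond and an alkene pi bond would be traded for two new single bonds with a clearly downhill result. It expected the quaternary centre and the lost charge stabilization of the sulfine to temper that result.

Now for the numbers, and first the convention: what follows is electronic energy at ωB97M-V/def2-TZVP on geometries from B3LYP-D3(BJ)/def2-SVP in the gas phase wherever nothing else is named, with each barrier counted from the separated molecules. The calculation gives a barrier in electronic energy above the separated molecules at ωB97M-V/def2-TZVP//B3LYP-D3(BJ)/def2-SVP in the gas phase that comes to 18.7 kcal/mol. The blind forecast of 17.0 kcal/mol for the barrier in electronic energy above the separated molecules at ωB97M-V/def2-TZVP//B3LYP-D3(BJ)/def2-SVP in the gas phase lies 1.7 kcal/mol under the calculated value and counts as a hit.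

Keep the saddle point and change the kind of energy. Zero-point energy is the vibrational energy that a molecule keeps even at absolute zero. With it included, the step has a barrier in electronic energy with zero-point energy above the separated molecules at ωB97M-V/def2-TZVP//B3LYP-D3(BJ)/def2-SVP in the gas phase that comes to 20.7 kcal/mol. Enthalpy comes next, as a barrier in enthalpy above the separated molecules at ωB97M-V/def2-TZVP//B3LYP-D3(BJ)/def2-SVP in the gas phase that comes to 19.6 kcal/mol. The free energy brings a barrier in free energy (harmonic, 1 atm) above the separated molecules at ωB97M-V/def2-TZVP//B3LYP-D3(BJ)/def2-SVP in the gas phase that comes to 35.6 kcal/mol. Its low-mode variant has a barrier in free energy (low modes after Grimme, 1 atm) above the separated molecules at ωB97M-V/def2-TZVP//B3LYP-D3(BJ)/def2-SVP in the gas phase that comes to 35.6 kcal/mol. With the other standard state, the harmonic treatment has a barrier in free energy (harmonic, 1 M) above the separated molecules at ωB97M-V/def2-TZVP//B3LYP-D3(BJ)/def2-SVP in the gas phase that comes to 33.8 kcal/mol. The low-mode treatment there has a barrier in free energy (low modes after Grimme, 1 M) above the separated molecules at ωB97M-V/def2-TZVP//B3LYP-D3(BJ)/def2-SVP in the gas phase that comes to 33.7 kcal/mol.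

Now hold the geometries and change the method. The barrier in electronic energy above the separated molecules in the gas phase, always with the saddle point and the minima on both sides as optimised at B3LYP-D3(BJ)/def2-SVP, comes to 7.1 kcal/mol at B3LYP-D3(BJ)/def2-SVP, 7.5 kcal/mol at B3LYP-D3(BJ)/6-31G(d), 18.0 kcal/mol at M06-2X/def2-TZVP, 16.3 kcal/mol at ωB97X-D/6-311+G(d,p) and 18.7 kcal/mol at ωB97M-V/def2-TZVP. Taken one at a time, going from B3LYP-D3(BJ)/def2-SVP to B3LYP-D3(BJ)/6-31G(d)//B3LYP-D3(BJ)/def2-SVP, in electronic energy in the gas phase, moves the barrier, counted from the separated molecules, by 0.4 kcal/mol, which counts as about the same. Next, going from B3LYP-D3(BJ)/def2-SVP to M06-2X/def2-TZVP//B3LYP-D3(BJ)/def2-SVP, in electronic energy in the gas phase, raises the barrier, counted from the separated molecules, by 10.9 kcal/mol. Likewise, going from B3LYP-D3(BJ)/def2-SVP to ωB97X-D/6-311+G(d,p)//B3LYP-D3(BJ)/def2-SVP, in electronic energy in the gas phase, raises the barrier, counted from the separated molecules, by 9.2 kcal/mol.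

The medium comes last. For the first solvent, going from the gas phase to a conductor-like polarizable continuum model of toluene at B3LYP-D3(BJ)/def2-SVP, in electronic energy, raises the barrier, counted from the separated molecules, by 1.5 kcal/mol, and going from the gas phase to the SMD (solvation model based on density) continuum model of toluene at B3LYP-D3(BJ)/def2-SVP, in electronic energy, raises the barrier, counted from the separated molecules, by 1.9 kcal/mol. For the second solvent, going from the gas phase to a conductor-like polarizable continuum model of acetonitrile at B3LYP-D3(BJ)/def2-SVP, in electronic energy, raises the barrier, counted from the separated molecules, by 2.8 kcal/mol, and going from the gas phase to the SMD (solvation model based on density) continuum model of acetonitrile at B3LYP-D3(BJ)/def2-SVP, in electronic energy, raises the barrier, counted from the separated molecules, by 2.4 kcal/mol.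

That leaves the place where the step leads. The step has a -28.2 kcal/mol reaction energy in electronic energy between the separate, relaxed molecules of the two sides at ωB97M-V/def2-TZVP//B3LYP-D3(BJ)/def2-SVP in the gas phase. The blind forecast of -29.0 kcal/mol for the reaction energy in electronic energy between the separate, relaxed molecules of the two sides at ωB97M-V/def2-TZVP//B3LYP-D3(BJ)/def2-SVP in the gas phase lies 0.8 kcal/mol under the calculated value and counts as a hit. The path has a -22.1 kcal/mol reaction energy in electronic energy between the minima at the two ends of the path at ωB97M-V/def2-TZVP//B3LYP-D3(BJ)/def2-SVP in the gas phase. Its ends also show a -26.5 kcal/mol reaction energy in electronic energy between the minima at the two ends of the path at B3LYP-D3(BJ)/def2-SVP in the gas phase.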